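`FC(F)(F)c1ccc([C@@H:6]2[CH:4]=[CH:3][CH2:1]2)cc1>>FC(F)(F)c1ccc(/[CH:6]=[CH:4]/[CH:3]=[CH2:1])cc1`

`CC(C)(C)O[C@H:6]1[CH:4]=[CH:3][CH2:1]1>>CC(C)(C)O/[CH:6]=[CH:4]/[CH:3]=[CH2:1]`

Read from left to right, both reactions drawn here are of one class: each is an electrocyclic ring opening of a cyclobutene.

In both reactions the four ring atoms are the same: C6, C4, C3 and C1 form a cyclobutene, with the double bond between C4 and C3 and a methylene carbon at C1. C6 is the substituted ring carbon; it carries a hydrogen and the group that varies, and it is drawn as a defined stereocentre in each reactant. In both reactions C6-C1, the single bond joining the methylene carbon to the substituted carbon, breaks, and the ring opens. C4-C3 drops to a single bond. C6-C4 rises to a double bond, and C3-C1 rises to a double bond. No pair of atoms that was apart becomes bonded. The group on C6 is the one change between the two reactions. In the 4-(trifluoromethyl)phenyl member a benzene ring is attached to C6 through a ring carbon, with the trifluoromethyl group at the para position of that ring. In the tert-butoxy member an oxygen atom bonded to a tertiary carbon is attached to C6. In each member the group sits directly on an atom that loses a bond. Each product is an open-chain conjugated diene running C6, C4, C3, C1, with a methylene end at C1, the group at C6, and the C6-C4 double bond drawn trans.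

Either member's barrier starts from the reactant at its lowest located minimum; electronic energy and the gas phase apply to every barrier here; the energies at both levels rest on the geometries optimised at B3LYP-D3(BJ)/def2-SVP; at 1.0 kcal/mol or less a gap counts as too close to call.

At B3LYP-D3(BJ)/def2-SVP the barrier is 27.7 kcal/mol for the 4-(trifluoromethyl)phenyl member and 23.4 kcal/mol for the tert-butoxy member: the two lie 4.3 kcal/mol apart, and the tert-butoxy member has the lower barrier.

At ωB97M-V/def2-TZVP, the 4-(trifluoromethyl)phenyl member has a barrier of 31.8 kcal/mol and the tert-butoxy member one of 26.5 kcal/mol; the gap is 5.3 kcal/mol, and the lower barrier is the tert-butoxy member's.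

The change from B3LYP-D3(BJ)/def2-SVP to ωB97M-V/def2-TZVP moves the 4-(trifluoromethyl)phenyl member's barrier by +4.1 kcal/mol and the tert-butoxy member's by +3.1 kcal/mol: the gap (the tert-butoxy member's barrier less the 4-(trifluoromethyl)phenyl member's) goes from -4.3 kcal/mol to -5.3 kcal/mol and so moves by 1.0 kcal/mol.

Among 177 counted pairs that 120 reactions of the class form, the sizes of the moves have these medians: 2.3 kcal/mol for a barrier, 0.3 kcal/mol for a gap; for eight of ten gaps the move is 1.1 kcal/mol or less; of the 110 pairs whose gap is called at B3LYP-D3(BJ)/def2-SVP, the order at ωB97M-V/def2-TZVP is the same in 99, the reverse in none and too close to call in 11; this pair is among those counted.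

Where a further pair of the class comes in, the gap at ωB97M-V/def2-TZVP is usually found within 1.1 kcal/mol of the gap at B3LYP-D3(BJ)/def2-SVP; a barrier by itself moves by 2.3 kcal/mol in the median, at least twice as far as a gap (0.3 kcal/mol); the 1.1 kcal/mol comes from the spread of the gaps' moves and says nothing of the error of either level.

Worked on this pair: a move of 1.0 kcal/mol, within the allowance of 1.1 kcal/mol; the order of the two holds, with the tert-butoxy member the lower at B3LYP-D3(BJ)/def2-SVP as at ωB97M-V/def2-TZVP.

How often such an estimate holds was counted on some computed cases of the class; for further cases it may hold less often.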